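`C[c:11]1[n:9][n:4][cH:5][n:6][n:2]1.CO/[CH:1]=[CH:8]/C#N`

Note to self on this pair. Both reactions start from the same ring partner, `Cc1nncnn1`, a six-membered ring of four nitrogens and two carbons, with a methyl group on one carbon and a hydrogen on the other. Both alkenes carry a cyano group on C8, and the same atoms react in both. The methoxy case as drawn: `C[c:11]1[n:9][n:4][cH:5][n:6][n:2]1.CO/[CH:1]=[CH:8]/C#N>>CO[C@H:1]1[C@H:5]2[N:4]=[N:9][C@:11](C)([N:2]=[N:6]2)[C@@H:8]1C#N`. Two bonds form, C11-C8 and C5-C1, and the product is bicyclic. C8-C1 drops to a single bond, and N2-N6 and N9-N4 each rise to a double bond. The methyl group stays on C11 and the hydrogen stays on C5.

The one change is the group on C1. The methoxy alkene is `CO/[CH:1]=[CH:8]/C#N`, the trifluoromethyl alkene is `N#C/[CH:8]=[CH:1]/C(F)(F)F`. C1 gains a bond in this step, to C5, and the varied group stands directly on that atom. C8 gains the other new bond, and seen from C8 the varied group sits on the next atom. The ring partner and the cyano group stay untouched.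

Open questions. What does swapping the group do to the barrier? Does the bond at C1 respond, or the bond at C8, or both? What charge sits on each reacting carbon at the transition state? Where does each step end?

Convention for everything below: the level is ωB97M-V/def2-TZVP//B3LYP-D3(BJ)/def2-SVP in the gas phase, the energies are given in electronic energy and a barrier is counted from the separated molecules, unless something else is named. From the trifluoromethyl member to the methoxy member the barrier in electronic energy above the separated molecules at ωB97M-V/def2-TZVP//B3LYP-D3(BJ)/def2-SVP in the gas phase goes up by 4.3 kcal/mol, from 18.0 kcal/mol to 22.3 kcal/mol.

Now each transition state, bond by bond. Vocabulary for this part: by bond order is meant the Wiberg bond order in the IAO basis, by charge the IAO charge, at B3LYP-D3(BJ)/def2-SVP. The changed group stands on C1. The bond to look at straight away is C5-C1. The two members are about the same in the share of its change in bond order that C5-C1 has made and the charge on C11, all at the transition state. Then C11-C8, at the carbon with the cyano group: how far has it come in each member? The share of its change in bond order that C11-C8 has made at the transition state of the methoxy member, 49%, is larger than that at the transition state of the trifluoromethyl member, 34%.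

Charges now, beginning with C1, the carbon that carries the group. The charge on C1 at the transition state of the methoxy member, 0.12 e, is more positive than that at the transition state of the trifluoromethyl member, -0.15 e. At the other end of C5-C1, on the ring carbon, the charge on C5 at the transition state of the trifluoromethyl member, 0.05 e, is more positive than that at the transition state of the methoxy member, 0.01 e.

Where does each step end? The reaction energy in electronic energy between the separate, relaxed molecules of the two sides at ωB97M-V/def2-TZVP//B3LYP-D3(BJ)/def2-SVP in the gas phase for the trifluoromethyl member, -22.2 kcal/mol, is lower than that for the methoxy member, -14.0 kcal/mol. For a second pair of barriers, the barrier in electronic energy above the separated molecules at B3LYP-D3(BJ)/def2-SVP in the gas phase for the trifluoromethyl member, 13.5 kcal/mol, is lower than that for the methoxy member, 18.3 kcal/mol.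

One reacting carbon remains, the neighbour of the changed group that bears the cyano group. On that atom, the charge on C8 at the transition state of the methoxy member, -0.23 e, is more negative than that at the transition state of the trifluoromethyl member, -0.16 e. Does the barrier go with the charge on C8 in this pair?

In this pair the lower barrier in electronic energy above the separated molecules at ωB97M-V/def2-TZVP//B3LYP-D3(BJ)/def2-SVP in the gas phase goes with the less negative charge on C8 at the transition state.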